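`C[C@H:6]1[S:7][CH:1]=[C:8]1c1ccco1`

S7-C6 has to break in `C[C@H:6]1[S:7][CH:1]=[C:8]1c1ccco1>>C/[CH:6]=[C:8](\c1ccco1)[CH:1]=[S:7]`, and S7-C1, C8-C6 and C1-C8 have to change their bond order.

The step drawn here, read from left to right, is a four-electron ring opening of a 2H-thiete.

What does the reactant hold at these atoms? Its four-membered ring runs from S7 through C1, C8 and C6 and back to S7, with a double bond between C1 and C8. C6 is the drawn stereocentre and bears a methyl group and a hydrogen. C1 bears a hydrogen and is joined to S7. C8 bears a furyl group, attached through the furan carbon next to the ring oxygen.

What is new in the product? The four-membered ring is open, and S7 is a terminal sulfur. S7-C1 rises to a double bond, giving a thioaldehyde group with its hydrogen on C1. C8-C6 rises to a double bond. C1-C8 drops to a single bond. C6 is now an alkene carbon, and its methyl group stands on the same side of the new double bond as the furyl group on C8.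

Both barriers are electronic energies in the gas phase, counted from the reactant at its lowest located minimum, on geometries from B3LYP-D3(BJ)/def2-SVP. This step's barrier is 21.7 kcal/mol at B3LYP-D3(BJ)/def2-SVP and 27.5 kcal/mol at ωB97M-V/def2-TZVP: it moves by +5.8 kcal/mol. In its class the 106 steps computed alike have a median move of +6.3 kcal/mol; eight of ten of those steps lie between +5.5 kcal/mol and +7.8 kcal/mol: this step lies inside that span. On a next step computed alike the B3LYP-D3(BJ)/def2-SVP barrier and the class's median together estimate the barrier that ωB97M-V/def2-TZVP would give, allowance 1.5 kcal/mol: for eight of ten or more of the counted steps the allowance was enough. The bare distance between this step's two barriers is 5.8 kcal/mol; after the median is added the sum, 28.0 kcal/mol, stands 0.5 kcal/mol away, within the allowance. This step is one of the 106 steps counted.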